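The step is drawn as `N[c:3]1[cH:4][n:8][nH][c:9]1N>>N[C:3]1=[CH:4][N:8]2N[C@@:9]21N`: an amino group sits on C3 and another on C9, C4 bears one hydrogen, and the ring neighbours of C9 are C3 and the unlabelled nitrogen, which bears a hydrogen. What changes in this step is this: a carbon-nitrogen bond forms, an aromatic carbon-carbon bond becomes a double bond, an aromatic carbon-carbon bond becomes a single bond, two aromatic carbon-nitrogen bonds become single bonds and an aromatic nitrogen-nitrogen bond becomes a single bond; the class of this step holds steps that start from one molecule, taken from two public data sets and computed anew, that share one pattern of such changes with it. The sorting looks at the changing bonds and at which of them share an atom, at nothing beyond in the molecule; the members hold up to 10 non-hydrogen atoms. The reactant is a neutral diaminopyrazole, one five-membered ring that runs from C3 through C4, N8, the unlabelled nitrogen and C9 back to C3. N8 and C9 each bond to the unlabelled nitrogen and have no bond to each other. In this step C9-N8 forms, a new bond between two atoms of that ring. C9-C3 drops to a single bond, C3-C4 rises to a double bond, and C4-N8 drops to a single bond. The product has two rings that share the new bond: a three-membered ring of C9, N8 and the unlabelled nitrogen, and a four-membered ring of C9, C3, C4 and N8. C9 now bears its amino group, C3, N8 and the unlabelled nitrogen, and is drawn as a stereocentre. N8 bears C4, C9 and the unlabelled nitrogen. C3 bears its amino group, C9 and the double bond to C4. Geometries from B3LYP-D3(BJ)/def2-SVP; on them electronic energies in the gas phase, barriers from the minimum at the reactant end of the path. 94.7 kcal/mol at B3LYP-D3(BJ)/def2-SVP, 90.9 kcal/mol at ωB97M-V/def2-TZVP: this step's barrier moves by -3.8 kcal/mol between the two. The 55 steps of its class computed alike show -5.1 kcal/mol in the median for that change, eight of ten between -5.6 kcal/mol and -4.1 kcal/mol: this step lies over the upper end of that span. Take the barrier at B3LYP-D3(BJ)/def2-SVP of a next step computed alike and add the median of its class; the barrier at ωB97M-V/def2-TZVP should lie within 1.0 kcal/mol of that: the sum lay that near in eight of ten or more of the steps counted. Taken as it is, this step's barrier at B3LYP-D3(BJ)/def2-SVP misses the one at ωB97M-V/def2-TZVP by 3.8 kcal/mol; once the median is added the distance is 1.3 kcal/mol (the sum: 89.6 kcal/mol): outside the allowance. This step belongs to the 55 steps counted.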